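I start from the drawing: `C[C-:7](C)[NH+:8]=[CH2:5].C[C:9]1(C)O[CH2:6]1>>C[C:7]1(C)[NH:8][CH2:5][C:9](C)(C)O[CH2:6]1`.

The forecaster thought of an insertion across the three-membered ring. It reasoned that the carbanion end C7 should attack the unsubstituted ring carbon C6 from the back, and that C9 would depart as a carbon leaving group. The forecaster judged that cutting this carbon-carbon bond would be far harder than opening a carbon-oxygen bond. It expected the cost of that cleavage to fix the height of the barrier, and it expected the methyl pairs on C7 and C9 to add to that cost. The forecaster reasoned that C7-C6 should have made good progress at the saddle point, since that bond should drive the cleavage. It expected C9-C6 to be stretched but still unbroken. The forecaster argued that the energy released should pull the saddle point toward the reactants, and that the hard cleavage should push it toward the products. The forecaster concluded that the transition state would be central.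

Now I read the drawing myself. C7 carries two methyl groups and is bonded to N8. N8 is double-bonded to C5, a methylene end. In the three-membered ring, C9 carries two methyl groups, C6 is a methylene, and both are bonded to the oxygen. Partner A is `[CH2:5]=[NH+:8][C-:7](C)C`, which bears C5, C7 and N8, and partner B is `C[C:9]1(C)[CH2:6]O1`, which bears C6 and C9. Two bonds form: C7-C6 and C9-C5. One bond breaks: C9-C6. C5-N8 drops to a single bond. The product ring has six atoms: C7, N8, C5, C9, the oxygen and C6.

I settle the geometry next. The saddle point has a C7-C6 distance of 2.33 Å at the transition state. The forecast of 2.15 Å for C7-C6 was 0.18 Å too short. The other new bond stands at a C9-C5 distance of 2.34 Å. At the product end of the path I find a C7-C6 distance of 1.55 Å at the product end of the path and a C9-C5 distance of 1.55 Å.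

Now the ring bond that breaks. The path has a C9-C6 distance of 1.47 Å at the reactant end of the path and then a C9-C6 distance of 1.85 Å at the transition state. The forecast of 2.05 Å for C9-C6 was 0.20 Å too long.

Lengths are one measure. I want bond orders too. By bond order is meant the Wiberg bond order in the IAO basis, by charge the IAO charge, at B3LYP-D3(BJ)/def2-SVP. The saddle point carries a C7-C6 bond order of 0.34 at the transition state, a C9-C5 bond order of 0.33 and a C9-C6 bond order of 0.55. The two bonds to nitrogen show a C7-N8 bond order of 1.25 and a C5-N8 bond order of 1.29.

How far has each bond come? Take the new pair: C7-C6 has covered 35% of the way to its product bond order, and C9-C5 has covered 34% of the way to its product bond order. Then the ring bond: C9-C6 has covered 44% of the way to its product bond order. I put all of them on one scale: the three forming and breaking bonds have made 38% of their change in bond order on average. In the calculation, the path has a single stage, with a synchronicity of 0.92 at the transition state.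

Where on the path does the saddle point stand? The blind forecast that the transition state would be central does not hold: the saddle point is early.

Next, the charge. Partner A has given up 0.16 e of charge at the transition state, and partner B has taken up 0.16 e of charge at the transition state. On the chain I check one atom, and I have C5 with a charge of -0.43 e at the reactant end of the path and C5 with a charge of -0.26 e at the transition state.

Now I turn to energies. What follows is electronic energy at ωB97M-V/def2-TZVP on geometries from B3LYP-D3(BJ)/def2-SVP in the gas phase wherever nothing else is named, with each barrier counted from the separated molecules.

The frontier orbitals come first. Partner A brings the HOMO of partner A at -3.9 eV at B3LYP-D3(BJ)/def2-SVP, and partner B brings the LUMO of partner B at 1.5 eV at B3LYP-D3(BJ)/def2-SVP. The gap from the HOMO of partner A to the LUMO of partner B at B3LYP-D3(BJ)/def2-SVP, 5.4 eV, is smaller than the gap from the HOMO of partner B to the LUMO of partner A at B3LYP-D3(BJ)/def2-SVP, 7.6 eV.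

What does bending the two molecules cost? The electronic distortion energy of partner A at B3LYP-D3(BJ)/def2-SVP in the gas phase, 17.4 kcal/mol, is smaller than that of partner B, 43.6 kcal/mol. Against that stands an electronic interaction energy of -18.3 kcal/mol between the two distorted partners at the transition state at B3LYP-D3(BJ)/def2-SVP in the gas phase. The 17.4 kcal/mol of electronic energy to distort partner A, the 43.6 kcal/mol of electronic energy to distort partner B and the electronic interaction energy of -18.3 kcal/mol between them add up to the barrier of 42.7 kcal/mol in electronic energy above the separated molecules at B3LYP-D3(BJ)/def2-SVP in the gas phase.

That leaves the height itself. Keeping the structures of the saddle point and of the minima on both sides as B3LYP-D3(BJ)/def2-SVP gave them, the barrier in electronic energy above the separated molecules in the gas phase is 42.7 kcal/mol at B3LYP-D3(BJ)/def2-SVP, 46.8 kcal/mol at M06-2X/def2-TZVP and 46.0 kcal/mol at ωB97M-V/def2-TZVP. The blind forecast of 38.0 kcal/mol for the barrier in electronic energy above the separated molecules at ωB97M-V/def2-TZVP//B3LYP-D3(BJ)/def2-SVP in the gas phase was 8.0 kcal/mol too low.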